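`[Pd+:1]<-1<-2(<-[P:5](C)(C)CC[P:6]2(C)C)(<-[CH2:3]=[CH2:4]1)[c:2]1cc(F)c(cc1)COCc1ccc(cc1)[N+](=O)[O-]`

The organic partner is an aryl group held on palladium, Pd1, through the ring carbon C2; the ring carries a fluorine, and the carbon beside that fluorine bears a methylene ether leading on to a nitrobenzyl group. The step runs as follows: `[Pd+:1]<-1<-2(<-[P:5](C)(C)CC[P:6]2(C)C)(<-[CH2:3]=[CH2:4]1)[c:2]1cc(F)c(cc1)COCc1ccc(cc1)[N+](=O)[O-]>>[Pd+:1]<-1<-23(<-[cH]4c(c(COCc5ccc(cc5)[N+](=O)[O-])cc[c:2]24[CH2:4][CH2:3]3)F)<-[P:5](CC[P:6]1(C)C)(C)C`. What happens here is an insertion of an alkene into a bond between cationic palladium and an aryl carbon. Arrows in the drawing mark ligand atoms that lend electrons to the metal, and arrows from neighbouring carbons stand together for one side-on hold. OrbMol v2 (a neural network potential) yielded energies and coordinates. Beside the aryl group, the ethene carbons C3 and C4 sit on Pd1, bonded to each other. In the starting complex Pd1 holds bis(dimethylphosphino)ethane. As drawn, C2-C4 forms, Pd1-C4 breaks, C3-C4 drops from a double to a single bond and Pd1-C2 loosens. In the product the chain runs from the ring through C4 to C3, and C3 is bonded to Pd1.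

The drawing leaves several matters open. Which groups stand across the metal from each other before and after the step, and was any other arrangement of the product examined? On Pd1, C2 lies opposite P5 at the start and C3 opposite P6 at the end; forms with the ligands rearranged were not computed. Does the alkene need to turn before it can react? At the start the alkene already lies in the plane of the other ligands, and the cost of turning it from an upright form is not counted. Does the aryl ring leave the metal once C4 has joined it? The ring that moved stays on Pd1 at the end, side-on through C2 and its neighbour.

The shape along the path can now be followed. How far has C4 travelled towards C2 by the saddle point? C2-C4 goes from 2.70 Å through 2.04 Å in the transition state to 1.52 Å. Does the bond from Pd1 to C4 give way before the new bond is made, or after it? Pd1-C4 reads 2.30 Å at the saddle, against 2.32 Å at the start and 2.76 Å at the end. What becomes of the bond from Pd1 to C2? At the start Pd1-C2 is 2.06 Å, at the saddle point 2.13 Å. How do the ethene carbons respond? C3-C4 is 1.42 Å at the saddle, against 1.36 Å at the start and 1.53 Å at the end, and at the transition state Pd1-C3 is 2.11 Å, at the end 2.07 Å. What happens on the phosphorus side? Pd1-P5 reads 2.28 Å at the transition state, against 2.35 Å at the start and 2.22 Å at the end, and Pd1-P6 is 2.26 Å at the start, 2.31 Å in the transition structure and 2.37 Å at the end.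

The energies remain. OrbMol v2 aims to copy ωB97M-V/def2-TZVPD, and a small network taught at that level on similar steps corrected the electronic energies. Does a counterion enter the calculation? The complex is a cation with one charge, computed without a counterion. How tall is the barrier, and where does the step end? Counting starts at the starting form, with gas-phase electronic energy. The insertion passes over a 10.0 kcal/mol barrier. The barrier comes from a single initial conformer. The step ends 18.8 kcal/mol below its start, with a return barrier of 28.8 kcal/mol.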